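Take `FC(F)(F)CC[S@H+:7][SiH2-:2]>>FC(F)(F)CC[S:7][SiH3:2]`. Two bonds have to change: S7-H7 breaks and Si2-H7 forms, with H7 as the atom that moves. In the drawing, S7 carries a formal plus charge and Si2 a formal minus charge, and the right-hand side shows neither. The trifluoromethyl group and the two methylene groups carry no drawn change.

As drawn, from left to right, this step is a shift of a hydrogen from sulfur to silicon in the Lewis adduct of a silylene with a single thiol molecule, the second half of the insertion into the S-H bond, computed in the gas phase.

How high is the climb for H7 to get from S7 to Si2? From which point on the path is that height counted, and what becomes of the number when the method for the energy is changed?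

The setting, unless another is named: electronic energy, ωB97M-V/def2-TZVP//B3LYP-D3(BJ)/def2-SVP, the gas phase, with a barrier measured from the reactant at its lowest located minimum. Here the step has an 18.6 kcal/mol barrier above the reactant at its lowest located minimum, in electronic energy at ωB97M-V/def2-TZVP//B3LYP-D3(BJ)/def2-SVP in the gas phase.

A reaction path has its own reactant end, though, and the minimum there is a starting point of its own. Counted from that point, the same saddle point has a 17.5 kcal/mol barrier above the minimum at the reactant end of the path, in electronic energy at ωB97M-V/def2-TZVP//B3LYP-D3(BJ)/def2-SVP in the gas phase. Anyone quoting the barrier for this step has to say which of the two counts is meant.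

Next comes the method. The structures stay as they are, and only the energy is worked out anew on them. In the calculation, one set of structures, the saddle point and the minima on both sides as optimised at B3LYP-D3(BJ)/def2-SVP, gives a barrier in electronic energy above the reactant at its lowest located minimum in the gas phase of 14.7 kcal/mol at B3LYP-D3(BJ)/def2-SVP, 16.4 kcal/mol at B3LYP/6-31G(d), 16.1 kcal/mol at M06-2X/6-311+G(d,p), 16.2 kcal/mol at ωB97X-D/def2-SVP and 18.6 kcal/mol at ωB97M-V/def2-TZVP.

I read each of those against the method that built the geometries, one at a time. Set against B3LYP-D3(BJ)/def2-SVP, B3LYP/6-31G(d)//B3LYP-D3(BJ)/def2-SVP raises the barrier, counted from the reactant at its lowest located minimum, by 1.7 kcal/mol; both barriers are in electronic energy in the gas phase. Next, set against B3LYP-D3(BJ)/def2-SVP, M06-2X/6-311+G(d,p)//B3LYP-D3(BJ)/def2-SVP raises the barrier, counted from the reactant at its lowest located minimum, by 1.4 kcal/mol; both barriers are in electronic energy in the gas phase. The third comparison is this: set against B3LYP-D3(BJ)/def2-SVP, ωB97X-D/def2-SVP//B3LYP-D3(BJ)/def2-SVP raises the barrier, counted from the reactant at its lowest located minimum, by 1.5 kcal/mol; both barriers are in electronic energy in the gas phase.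

Where does the step lead? H7 ends up bonded to Si2, and the formal charges on S7 and Si2 are gone. The step has a reaction energy that comes to -45.3 kcal/mol between the minima at the two ends of the path, in electronic energy at B3LYP-D3(BJ)/def2-SVP in the gas phase. It also has a reaction energy that comes to -46.5 kcal/mol between the minima at the two ends of the path, in electronic energy at ωB97M-V/def2-TZVP//B3LYP-D3(BJ)/def2-SVP in the gas phase.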